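`O=c1o[cH:9][cH:2][cH:8][c:3]1Cl.Br[C:1]#[CH:4]>>O=C1O[C@H:9]2[CH:2]=[CH:8][C@:3]1(Cl)[CH:4]=[C:1]2Br`

`O=c1o[cH:9][cH:2][cH:8][c:3]1F.Br[C:1]#[CH:4]>>O=C1O[C@@H:9]2[CH:2]=[CH:8][C@@:3]1(F)[CH:4]=[C:1]2Br`

Taken from left to right as drawn, the one reaction is a Diels-Alder reaction of a 2-pyrone with an alkyne and so is the other.

The chloro member and the fluoro member have the same alkyne on the left-hand side, with bromine on C1 and hydrogen on C4, and beside it the same pyrone framework: a ring of the carbonyl carbon, the ring oxygen, C9, C2, C8 and C3. The left-hand side of each member is two separate molecules, the right-hand side a single bridged bicyclic molecule. Two bonds form, C3-C4 and C9-C1, and no bond between two atoms is gone as drawn. C3 and C9 are now linked through C8 and C2, through C4 and C1, and through the carbonyl carbon and the ring oxygen. C8-C2 rises to a double bond, while C3-C8 and C2-C9 drop to single bonds. C4-C1, a triple bond on the left-hand side, is a double bond on the right-hand side. The one group that is changed is the halogen on C3: chlorine in the chloro member, fluorine in the fluoro member. On the left-hand side it stands on a ring carbon bonded to C8 and the carbonyl carbon; on the right-hand side it stands on the same atom, now a bridgehead also bonded to C4. C3 is itself one of the atoms whose bonds change, so on both sides the group sits directly on such an atom.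

Structures are not part of the comparison: reactants and products are the gas-phase ones in both media; lower means more negative or less positive, and a lower member is named only where the two differ by more than 1.0 kcal/mol; either member's reaction energy is a difference between the separate, relaxed molecules of the two sides: right-hand side less left-hand side; the level B3LYP-D3(BJ)/def2-SVP and electronic energy are common to the four reaction energies. The reaction energies in the gas phase are -40.8 kcal/mol (the chloro member) and -42.7 kcal/mol (the fluoro member); the difference comes to 1.9 kcal/mol, and the lower value belongs to the fluoro member. For the reaction energy in a conductor-like polarizable continuum model of toluene the calculation returns -39.9 kcal/mol for the chloro member and -41.9 kcal/mol for the fluoro member: the fluoro member is lower in reaction energy by 2.0 kcal/mol. On paper, the fluoro member's reaction forwards and the chloro member's backwards add up to an exchange, whose energy is the fluoro member's reaction energy less the chloro member's. On going from the gas phase to the conductor-like model of toluene the reaction energy of the chloro member shifts by +0.9 kcal/mol, the one of the fluoro member by +0.8 kcal/mol: the difference goes from -1.9 kcal/mol to -2.0 kcal/mol, a change of 0.1 kcal/mol. The count for this class covers 533 pairs built from 315 reactions: the median sizes are 1.1 kcal/mol for the shift of a reaction energy and 0.3 kcal/mol for the change of a difference; in eight pairs out of ten the change stays at 0.5 kcal/mol or less; 414 pairs can be ranked in the gas phase, and in the conductor-like model of toluene the ranking is unchanged in 395, reversed in none and lost, as too close, in 19; that count includes this pair. In the case of one more pair from this class, the difference in the gas phase serves as the estimate in the conductor-like model of toluene, to within 0.5 kcal/mol eight times out of ten; the lower member stays the lower in 395 of 414 pairs that can be ranked; the 0.3 kcal/mol of a difference compares with 1.1 kcal/mol for a reaction energy on its own: at least double; what is measured is the change of medium, not the error of the continuum model. For this pair the rule is off by 0.1 kcal/mol, a miss within the 0.5 kcal/mol that covers eight pairs in ten; the ranking is the same both times: the fluoro member lies lower in the gas phase and in the conductor-like model of toluene.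

How often such an estimate holds was counted on some computed cases of the class; for further cases it may hold less often.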